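`C[C:6]#[N+:4][N-:1]/[CH:7]=[N:3]/c1cccc(Cl)c1`

Which bonds have to be made and broken among C6, N4, N1, C7 and N3 in `C[C:6]#[N+:4][N-:1]/[CH:7]=[N:3]/c1cccc(Cl)c1>>C[c:6]1[n:4][n:1][cH:7][n:3]1-c1cccc(Cl)c1`, and how high is the barrier of this step? As drawn, from left to right, this step is a ring closure of an N-imidoyl nitrile imine to a 4H-1,2,4-triazole. The reactant is an open chain whose reacting atoms run C6, N4, N1, C7, N3. C6 carries a methyl group and is joined to N4 by a triple bond. N4 bears the formal positive charge and N1 the formal negative charge. N1 is singly bonded to C7, a carbon that carries one hydrogen. C7 is joined to N3 by a double bond, and N3 carries a phenyl ring with chlorine meta to the point of attachment. C6 and N3 are the two ends of the chain, and the one bond to be made joins them: C6-N3 forms. No bond breaks outright. C6-N4 drops from a triple to a double bond, C7-N3 drops to a single bond, and N1-C7 rises to a double bond. The new five-membered ring is uncharged, and N3 now bears three single bonds: to C6, to C7 and to the aryl ring. Harmonic frequencies, geometries and energies all come from B3LYP-D3(BJ)/def2-SVP; an ideal gas, 1 atm, 298.15 K; both barriers are heights above the reactant at its lowest located minimum; throughout this class one molecule passes through the saddle point. The Gibbs free energy of activation is the electronic barrier plus the changes in zero-point energy and thermal enthalpy, plus the entropy term, which is minus the temperature times the change in entropy. In free energy the barrier of this step reads 6.4 kcal/mol, in electronic energy 6.1 kcal/mol: they differ by the correction, +0.3 kcal/mol. +1.4 kcal/mol is the entropy term by itself: translation and nearly all rotation of the single molecule carry through to the saddle point unchanged. Four in five corrections among 65 counted steps of this class fall between 0.0 kcal/mol and +1.2 kcal/mol; the median is +0.6 kcal/mol; the step told here lies inside that range. Once 0.6 kcal/mol was added, the electronic barrier came within the margin, 0.6 kcal/mol, of the barrier in free energy in at least four of five counted steps; estimate a further step likewise. This step's own sum, 6.7 kcal/mol, misses the computed 6.4 kcal/mol by 0.3 kcal/mol: inside the margin.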